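`COC(=O)[C:8]#[N+:4][S-:6].COC(=O)[C:3]#[C:9]c1ccccc1`

We have two bonds to make, C8-C3 and S6-C9, and we write the step on the board to see where they go: `COC(=O)[C:8]#[N+:4][S-:6].COC(=O)[C:3]#[C:9]c1ccccc1>>COC(=O)[c:8]1[n:4][s:6][c:9](-c2ccccc2)[c:3]1C(=O)OC`. No bond has to break outright: the atoms of C8-N4 and of C3-C9 stay joined, drawn as triple bonds on the left and as ring bonds on the right.

Let us read the left side. In the nitrile sulfide, C8 carries an ester group and is joined by a triple bond to N4. N4 is drawn with a plus sign and holds S6, which is drawn with a minus sign. In the alkyne, C3 carries the other ester group, C9 carries the phenyl group, and a triple bond joins the two.

Now the right side. The product as drawn has a five-membered ring bearing two ester groups and a phenyl group. Going round that ring we meet C8, N4, S6, C9 and C3, with the ester groups on C8 and C3 and the phenyl group on C9. The new link from S6 goes to the carbon with the phenyl group, and the new link from C8 goes to the carbon with the ester group.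

The step drawn here, read from left to right, is a 1,3-dipolar cycloaddition of a nitrile sulfide to an alkyne.

Three things stay open for us: the height of the climb, the place of its top, and the way the two new bonds share the change. We take them along the path from the reactant end. On the corner of the board we note that energies are given in electronic energy at B3LYP-D3(BJ)/def2-SVP in the gas phase, unless something else is named, and a barrier is counted from the complex of the two partners. We also note that bond orders are Wiberg bond orders in the IAO basis and charges are IAO charges.

We look at the gap between C8 and C3 and the gap between S6 and C9: 2% into the stretch of the path in which the bonds change, the electronic energy at B3LYP-D3(BJ)/def2-SVP in the gas phase stands at 12.7 kcal/mol above the complex of the two partners; C8-C3 is 2.61 Å long (bond order 0.06), S6-C9 is 3.00 Å long (0.07).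

How high is the climb? The calculation gives a barrier in electronic energy above the complex of the two partners at B3LYP-D3(BJ)/def2-SVP in the gas phase that comes to 15.3 kcal/mol. Right beside it stands a barrier in electronic energy above the complex of the two partners at ωB97M-V/def2-TZVP//B3LYP-D3(BJ)/def2-SVP in the gas phase that comes to 15.6 kcal/mol.

Where does the transition state lie? The transition state comes at 21% of the stretch of the path in which the bonds change.

And what kind of transition state is it? Judged by how far the bond changes have come, the transition state is early.

Do C8-C3 and S6-C9 change together, or one after the other? At the transition state, C8-C3 and S6-C9 are about equally far along.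

And at which point of the stretch is each of them half changed? C8-C3 is half changed at 41% of the stretch of the path in which the bonds change, and S6-C9 is half changed at 52% of that stretch.

Back to C8-C3 and S6-C9 on the board: 74% into the stretch of the path in which the bonds change, the electronic energy at B3LYP-D3(BJ)/def2-SVP in the gas phase stands at 27.3 kcal/mol below the complex of the two partners; C8-C3 is 1.53 Å long (bond order 1.06), S6-C9 is 2.24 Å long (0.86).

At 74% of that stretch the path is not yet at its end: the energy there lies 42.7 kcal/mol above the minimum at the product end of the path.

The step comes with a -70.0 kcal/mol reaction energy in electronic energy between the minima at the two ends of the path at B3LYP-D3(BJ)/def2-SVP in the gas phase. With the geometries unchanged, a better level, ωB97M-V/def2-TZVP, gives this step a reaction energy of -82.7 kcal/mol.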